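Which bonds does this step change at its labelled atoms, and what barrier does it have? The step as drawn is `[CH:2]#[N+:5][CH2-:8].FC(F)(F)C[C:3]#[CH:1]>>FC(F)(F)C[C:3]1=[CH:1][CH2:8][N:5]=[CH:2]1`. The step drawn here, read from left to right, is a 1,3-dipolar cycloaddition of a nitrile ylide to an alkyne. The ylide `[CH:2]#[N+:5][CH2-:8]` is a chain of three heavy atoms: C2 carries one hydrogen and a triple bond to N5, N5 carries the formal positive charge, and C8 is a methylene end with the formal negative charge. The alkyne `[CH:1]#[C:3]CC(F)(F)F` is terminal: C1 carries one hydrogen, and C3 carries a methylene group that links it to a trifluoromethyl group. Two bonds form. C2-C3 joins the hydrogen-bearing carbon of the ylide to the substituted alkyne carbon, and C8-C1 joins the methylene end of the ylide to the terminal alkyne carbon. C3-C1, drawn triple in the alkyne, is drawn double in the product. The carbon-nitrogen triple bond of the ylide appears as a double bond in the product, where N5 and C8 carry no formal charge. The product `FC(F)(F)C[C:3]1=[CH:1][CH2:8][N:5]=[CH:2]1` has a ring of five atoms, with C8 as its methylene carbon between C1 and N5. Every barrier is taken from the separated molecules; the level is B3LYP-D3(BJ)/def2-SVP throughout, and the kind of energy is electronic; the geometries are those optimised in the gas phase, and a solvent model enters by single-point energies on them. The barrier of this step is 5.5 kcal/mol in the gas phase, 7.5 kcal/mol in a conductor-like polarizable continuum model of acetonitrile, and the shift is +2.0 kcal/mol. Looking at all 305 counted steps of this class, the median shift of the barrier is +1.8 kcal/mol; eight of ten lie between +1.1 kcal/mol and +2.6 kcal/mol; this step is one of the counted; it lies within that span. When a further step of the class is taken up, to get the barrier in the conductor-like model of acetonitrile, add 1.8 kcal/mol to the one in the gas phase, the margin being 0.8 kcal/mol (so far does the span reach from its median); the margin is as wide as the shift scatters in the class and says nothing of a model's accuracy. This step's barrier by the rule is 5.5 kcal/mol plus 1.8 kcal/mol, which is 7.3 kcal/mol; the calculation in the conductor-like model of acetonitrile gives 7.5 kcal/mol; the two lie 0.2 kcal/mol apart, inside the margin; had nothing been added, 2.0 kcal/mol would lie between the two.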